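`C[C:6]1(C)[CH2:9][O:5][C@@H:1]1C`

Two methyl groups sit on C6, a methyl group and a hydrogen sit on C1, and C9 is a methylene carbon with two hydrogens, bonded to C6 and O5: `C[C:6]1(C)[CH2:9][O:5][C@@H:1]1C>>C[CH:1]=[O:5].C[C:6](C)=[CH2:9]`. A carbon-carbon bond breaks, a carbon-oxygen bond breaks, a carbon-carbon single bond becomes a double bond and a carbon-oxygen single bond becomes a double bond: this step and the other members of its class, steps that start from one molecule, taken from two public data sets and computed anew, share this pattern of bonds. Membership goes by the changing bonds and by which of them share an atom, not by what else the molecule bears; the largest member has 9 non-hydrogen atoms.

The starting molecule is an oxetane, a saturated ring of four atoms, one oxygen and three carbons, running C1, O5, C9, C6 and closing back on C1. C6 carries no hydrogen: its four neighbours are all carbons, the two methyl carbons, C9 and C1. C1 is the molecule's one stereocentre. Two ring bonds break, and they stand opposite each other: C1-C6, between the two carbons that bear methyl groups, and O5-C9, between the oxygen and the methylene carbon. The remaining two ring bonds each change order: C9-C6 rises to a double bond and C1-O5 rises to a double bond. The one ring comes apart into two molecules, acetaldehyde and isobutene. In acetaldehyde, C1 now bears its hydrogen, its methyl group and a doubly bonded oxygen; in isobutene, C6 bears its two methyl groups and a double bond to the methylene end, C9.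

In this class one molecule passes through the saddle point; level, geometries and harmonic frequencies: B3LYP-D3(BJ)/def2-SVP, gas phase; both barriers count from the minimum at the reactant end of the path. Zero-point energy is what a molecule's vibrations keep at absolute zero; a barrier takes in its change from starting point to saddle point. In electronic energy the barrier is 64.4 kcal/mol, with zero-point energy 60.5 kcal/mol: this step's correction comes to -3.9 kcal/mol. Over 90 counted steps of the class: a median correction of -3.1 kcal/mol, -4.0 kcal/mol to -2.4 kcal/mol for four in five; this step's correction lies inside that range. The rule to carry over: electronic barrier less 3.1 kcal/mol gives the barrier with zero-point energy, within 0.9 kcal/mol for at least four in five counted steps. For this step the median correction gives 61.3 kcal/mol, the computed barrier 60.5 kcal/mol: a gap of 0.8 kcal/mol, inside the margin.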